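Across `CO[Si](OC)(OC)[C@:1]12[C@@H](C#N)C[C@H:6]([N:5]=[N:2]1)[N:9]=[N:8]2>>CO[Si](OC)(OC)[C:1]1=[N:2][N:5]=[CH:6]C[C@@H]1C#N.[N:9]#[N:8]`, two bonds have to break, C1-N8 and N9-C6, and none has to form. As drawn, from left to right, this step is a retro-Diels-Alder loss of dinitrogen from the bridged adduct of an azine and an alkene or allene. In the bicycle `CO[Si](OC)(OC)[C@:1]12[N:8]=[N:9][C@H:6](C[C@@H]1C#N)[N:5]=[N:2]2`, C1 and C6 are the bridgeheads: C1 carries the trimethoxysilyl group and C6 a hydrogen. N8 and N9 make up one bridge, N2 and N5 a second, and two carbons, one of them bearing the cyano group, the third. With C1-N8 and N9-C6 broken, N8 and N9 leave as `N#N`, and the six-membered ring of `CO[Si](OC)(OC)[C:1]1=[N:2][N:5]=[CH:6]C[C@@H]1C#N` remains. In that ring, C1-N2 rises to a double bond, C6-N5 rises to a double bond, and N5-N2 drops to a single bond; in the departing dinitrogen, N8-N9 rises to a triple bond.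

The saddle point of this step and the minima on both sides were optimised at B3LYP-D3(BJ)/def2-SVP in the gas phase; each further level here is a single point on those structures. How high is the barrier, how much energy does the step release, and how far do these numbers differ from level to level? Unless the sentence names something else, read every energy as electronic energy at B3LYP-D3(BJ)/def2-SVP in the gas phase and every barrier as measured from the reactant at its lowest located minimum.

The reactant reaches the saddle point over a barrier of 8.5 kcal/mol in electronic energy above the reactant at its lowest located minimum at B3LYP-D3(BJ)/def2-SVP in the gas phase. The first single point returns a barrier of 8.3 kcal/mol in electronic energy above the reactant at its lowest located minimum at B3LYP/6-31G(d)//B3LYP-D3(BJ)/def2-SVP in the gas phase. The second yields a barrier of 8.5 kcal/mol in electronic energy above the reactant at its lowest located minimum at B3LYP/def2-SVP//B3LYP-D3(BJ)/def2-SVP in the gas phase. The third gives a barrier of 11.0 kcal/mol in electronic energy above the reactant at its lowest located minimum at PBE0-D3(BJ)/def2-TZVP//B3LYP-D3(BJ)/def2-SVP in the gas phase. The fourth returns a barrier of 12.6 kcal/mol in electronic energy above the reactant at its lowest located minimum at ωB97X-D/def2-SVP//B3LYP-D3(BJ)/def2-SVP in the gas phase. The fifth yields a barrier of 11.5 kcal/mol in electronic energy above the reactant at its lowest located minimum at ωB97X-D/def2-TZVP//B3LYP-D3(BJ)/def2-SVP in the gas phase.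

Now the reaction energies, with the levels in the same order. The step as drawn has a reaction energy that comes to -35.4 kcal/mol in electronic energy between the separate, relaxed molecules of the two sides at B3LYP-D3(BJ)/def2-SVP in the gas phase. The first single point returns a reaction energy that comes to -39.7 kcal/mol in electronic energy between the separate, relaxed molecules of the two sides at B3LYP/6-31G(d)//B3LYP-D3(BJ)/def2-SVP in the gas phase. The second yields a reaction energy that comes to -41.6 kcal/mol in electronic energy between the separate, relaxed molecules of the two sides at B3LYP/def2-SVP//B3LYP-D3(BJ)/def2-SVP in the gas phase. The third gives a reaction energy that comes to -31.2 kcal/mol in electronic energy between the separate, relaxed molecules of the two sides at PBE0-D3(BJ)/def2-TZVP//B3LYP-D3(BJ)/def2-SVP in the gas phase. The fourth returns a reaction energy that comes to -34.9 kcal/mol in electronic energy between the separate, relaxed molecules of the two sides at ωB97X-D/def2-SVP//B3LYP-D3(BJ)/def2-SVP in the gas phase. The fifth yields a reaction energy that comes to -39.9 kcal/mol in electronic energy between the separate, relaxed molecules of the two sides at ωB97X-D/def2-TZVP//B3LYP-D3(BJ)/def2-SVP in the gas phase.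

How large is each shift of the barrier against the geometry's own level? For the first single point, with B3LYP-D3(BJ)/def2-SVP as the reference, B3LYP/6-31G(d)//B3LYP-D3(BJ)/def2-SVP moves the barrier, counted from the reactant at its lowest located minimum, by no more than 0.2 kcal/mol, in electronic energy in the gas phase: the two values count as about the same. For the second, from B3LYP-D3(BJ)/def2-SVP to B3LYP/def2-SVP//B3LYP-D3(BJ)/def2-SVP the barrier, counted from the reactant at its lowest located minimum, moves by 0.0 kcal/mol: the two values count as about the same; both barriers are in electronic energy in the gas phase. Turning to the third, with B3LYP-D3(BJ)/def2-SVP as the reference, PBE0-D3(BJ)/def2-TZVP//B3LYP-D3(BJ)/def2-SVP gives a barrier, counted from the reactant at its lowest located minimum, that is 2.5 kcal/mol higher, in electronic energy in the gas phase. The fourth single point comes next: with B3LYP-D3(BJ)/def2-SVP as the reference, ωB97X-D/def2-SVP//B3LYP-D3(BJ)/def2-SVP gives a barrier, counted from the reactant at its lowest located minimum, that is 4.1 kcal/mol higher, in electronic energy in the gas phase. For the fifth, with B3LYP-D3(BJ)/def2-SVP as the reference, ωB97X-D/def2-TZVP//B3LYP-D3(BJ)/def2-SVP gives a barrier, counted from the reactant at its lowest located minimum, that is 3.0 kcal/mol higher, in electronic energy in the gas phase.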